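`Clc1ccc(/[CH:9]=[S+:4]/[O-:6])cc1.CS[C:8]#[CH:2]`

Look at the ring of five atoms in which the bonds change: C9, S4, O6, C2 and C8. Here is the reaction as drawn: `Clc1ccc(/[CH:9]=[S+:4]/[O-:6])cc1.CS[C:8]#[CH:2]>>CS[C:8]1=[CH:2][O:6][S:4][C@H:9]1c1ccc(Cl)cc1`. On the left you have two molecules. In the first, C9 carries the chlorophenyl ring and is double-bonded to S4. S4 bears a positive formal charge and is bonded to O6, which bears a negative one. The second molecule has a carbon-carbon triple bond, C8-C2, and the methylthio group stands on C8.

What has to happen to reach the right-hand side? Count the new bonds. C9-C8 forms and O6-C2 forms, so two bonds form and a ring closes. C9-S4 drops to a single bond. C8-C2 is a triple bond on the left and a double bond on the right. The step drawn here, read from left to right, is a 1,3-dipolar cycloaddition of a sulfine (a thiocarbonyl oxide) to an alkyne.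

So what is open? How high is the barrier of this step? Is there one number for it, or several for the same saddle point? How far does the number move when you change the method, and how far when you put a continuum around the molecules?

Let's fix the convention now: energies are given in electronic energy at ωB97M-V/def2-TZVP//B3LYP-D3(BJ)/def2-SVP in the gas phase, unless something else is named, and a barrier is counted from the separated molecules. How high, then? The calculation finds a barrier of 16.8 kcal/mol in electronic energy above the separated molecules at ωB97M-V/def2-TZVP//B3LYP-D3(BJ)/def2-SVP in the gas phase.

Does that number stay put when the structures stay put? Set the values side by side. With the saddle point and the minima on both sides kept as optimised at B3LYP-D3(BJ)/def2-SVP, the barrier in electronic energy above the separated molecules in the gas phase comes to 6.8 kcal/mol at B3LYP-D3(BJ)/def2-SVP, 7.0 kcal/mol at B3LYP-D3(BJ)/6-31G(d), 14.8 kcal/mol at ωB97X-D/6-311+G(d,p) and 16.8 kcal/mol at ωB97M-V/def2-TZVP.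

Now measure against the method that produced the geometry. What does the next method along do? In electronic energy in the gas phase, the change from B3LYP-D3(BJ)/def2-SVP to B3LYP-D3(BJ)/6-31G(d)//B3LYP-D3(BJ)/def2-SVP moves the barrier, counted from the separated molecules, by 0.2 kcal/mol, which counts as about the same. And the one after it? In electronic energy in the gas phase, the change from B3LYP-D3(BJ)/def2-SVP to ωB97X-D/6-311+G(d,p)//B3LYP-D3(BJ)/def2-SVP raises the barrier, counted from the separated molecules, by 8.0 kcal/mol.

One question remains: what does a continuum do? You have two solvents here, each with two models, so take them one at a time. Going from the gas phase to a conductor-like polarizable continuum model of acetonitrile at B3LYP-D3(BJ)/def2-SVP, in electronic energy, raises the barrier, counted from the separated molecules, by 3.3 kcal/mol. And the other model of that solvent? Going from the gas phase to the SMD (solvation model based on density) continuum model of acetonitrile at B3LYP-D3(BJ)/def2-SVP, in electronic energy, raises the barrier, counted from the separated molecules, by 2.5 kcal/mol. Now the second solvent. Going from the gas phase to a conductor-like polarizable continuum model of toluene at B3LYP-D3(BJ)/def2-SVP, in electronic energy, raises the barrier, counted from the separated molecules, by 1.8 kcal/mol. And its other model? Going from the gas phase to the SMD (solvation model based on density) continuum model of toluene at B3LYP-D3(BJ)/def2-SVP, in electronic energy, raises the barrier, counted from the separated molecules, by 1.3 kcal/mol.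

Where does the step lead? You arrive at the five-membered ring of `CS[C:8]1=[CH:2][O:6][S:4][C@H:9]1c1ccc(Cl)cc1`, which runs C9, C8, C2, O6, S4. The step has a -52.9 kcal/mol reaction energy in electronic energy between the minima at the two ends of the path at B3LYP-D3(BJ)/def2-SVP in the gas phase. The path ends with a -45.9 kcal/mol reaction energy in electronic energy between the minima at the two ends of the path at ωB97M-V/def2-TZVP//B3LYP-D3(BJ)/def2-SVP in the gas phase.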